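What sits on the reacting atoms? The step is drawn as `CCO[C:3]1=[CH:1][C:8](=O)[C@@H:4]1F>>CCO/[C:3]([CH:1]=[C:8]=O)=[CH:4]/F`. The reactant holds a four-membered ring. On that ring, C3 bears an ethoxy group, C4 bears a fluorine and a hydrogen, C8 bears the carbonyl oxygen, and C1 bears a hydrogen.

Which bonds change? Comparing the two sides, C8-C4 breaks, C3-C4 rises to a double bond, C1-C3 drops to a single bond, and C8-C1 rises to a double bond. The step drawn here, read from left to right, is an electrocyclic ring opening of a cyclobutenone to a vinylketene.

How high should the climb be? The forecaster reasoned that the fluorine on C4 would rotate inward, toward the ketene arm. It reasoned that this would be the unfavourable sense for a group with lone pairs. The forecaster expected the ethoxy group on C3 to offset part of that penalty.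

Where should the step end? The forecaster expected the opening of the ring to be balanced against trading a ketone and an alkene for a ketene. It thought that conjugation with the donor-substituted alkene would help, and it judged that the inward fluorine would cost something. The forecaster concluded that the step would release energy.

What height does the calculation reach? What follows is electronic energy at ωB97M-V/def2-TZVP on geometries from B3LYP-D3(BJ)/def2-SVP in the gas phase wherever nothing else is named, with each barrier counted from the reactant at its lowest located minimum. The opening has a 36.1 kcal/mol barrier in electronic energy above the reactant at its lowest located minimum at ωB97M-V/def2-TZVP//B3LYP-D3(BJ)/def2-SVP in the gas phase. The blind forecast of 33.0 kcal/mol for the barrier in electronic energy above the reactant at its lowest located minimum at ωB97M-V/def2-TZVP//B3LYP-D3(BJ)/def2-SVP in the gas phase came out 3.1 kcal/mol too low.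

Does the kind of energy matter? Zero-point energy comes first, with a 34.4 kcal/mol barrier in electronic energy with zero-point energy above the reactant at its lowest located minimum at ωB97M-V/def2-TZVP//B3LYP-D3(BJ)/def2-SVP in the gas phase. The enthalpy of activation is the difference in enthalpy between the saddle point and the reactant, the heat taken up in reaching the top of the climb at constant pressure. For this step the calculation has a 34.4 kcal/mol barrier in enthalpy above the reactant at its lowest located minimum at ωB97M-V/def2-TZVP//B3LYP-D3(BJ)/def2-SVP in the gas phase. Free energy comes next, with a 34.6 kcal/mol barrier in free energy (harmonic, 1 atm) above the reactant at its lowest located minimum at ωB97M-V/def2-TZVP//B3LYP-D3(BJ)/def2-SVP in the gas phase. With the low modes treated after Grimme, the step shows a 34.5 kcal/mol barrier in free energy (low modes after Grimme, 1 atm) above the reactant at its lowest located minimum at ωB97M-V/def2-TZVP//B3LYP-D3(BJ)/def2-SVP in the gas phase. The standard state comes at the end of this series, and the harmonic treatment gives a 34.6 kcal/mol barrier in free energy (harmonic, 1 M) above the reactant at its lowest located minimum at ωB97M-V/def2-TZVP//B3LYP-D3(BJ)/def2-SVP in the gas phase. The treatment after Grimme gives a 34.5 kcal/mol barrier in free energy (low modes after Grimme, 1 M) above the reactant at its lowest located minimum at ωB97M-V/def2-TZVP//B3LYP-D3(BJ)/def2-SVP in the gas phase.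

What does the level of theory do on unchanged geometries? With the saddle point and the minima on both sides kept as optimised at B3LYP-D3(BJ)/def2-SVP, the barrier in electronic energy above the reactant at its lowest located minimum in the gas phase comes to 31.8 kcal/mol at B3LYP-D3(BJ)/def2-SVP, 32.2 kcal/mol at B3LYP-D3(BJ)/6-31G(d), 35.4 kcal/mol at M06-2X/6-311+G(d,p), 34.8 kcal/mol at PBE0-D3(BJ)/def2-TZVP and 36.1 kcal/mol at ωB97M-V/def2-TZVP. Taken one at a time, in electronic energy in the gas phase, the change from B3LYP-D3(BJ)/def2-SVP to B3LYP-D3(BJ)/6-31G(d)//B3LYP-D3(BJ)/def2-SVP moves the barrier, counted from the reactant at its lowest located minimum, by 0.4 kcal/mol, which counts as about the same. Next, in electronic energy in the gas phase, the change from B3LYP-D3(BJ)/def2-SVP to PBE0-D3(BJ)/def2-TZVP//B3LYP-D3(BJ)/def2-SVP raises the barrier, counted from the reactant at its lowest located minimum, by 3.0 kcal/mol. Then, in electronic energy in the gas phase, the change from B3LYP-D3(BJ)/def2-SVP to M06-2X/6-311+G(d,p)//B3LYP-D3(BJ)/def2-SVP raises the barrier, counted from the reactant at its lowest located minimum, by 3.6 kcal/mol.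

What does a surrounding continuum do to the climb? One solvent comes first: going from the gas phase to a conductor-like polarizable continuum model of toluene at B3LYP-D3(BJ)/def2-SVP, in electronic energy, raises the barrier, counted from the reactant at its lowest located minimum, by 1.2 kcal/mol, and going from the gas phase to the SMD (solvation model based on density) continuum model of toluene at B3LYP-D3(BJ)/def2-SVP, in electronic energy, raises the barrier, counted from the reactant at its lowest located minimum, by 2.1 kcal/mol. The other solvent comes next: going from the gas phase to a conductor-like polarizable continuum model of acetonitrile at B3LYP-D3(BJ)/def2-SVP, in electronic energy, raises the barrier, counted from the reactant at its lowest located minimum, by 2.2 kcal/mol, and going from the gas phase to the SMD (solvation model based on density) continuum model of acetonitrile at B3LYP-D3(BJ)/def2-SVP, in electronic energy, raises the barrier, counted from the reactant at its lowest located minimum, by 2.9 kcal/mol.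

Where does the step lead? The opening ends with a reaction energy in electronic energy between the minima at the two ends of the path at ωB97M-V/def2-TZVP//B3LYP-D3(BJ)/def2-SVP in the gas phase that comes to 7.9 kcal/mol. It also shows a reaction energy in electronic energy between the minima at the two ends of the path at B3LYP-D3(BJ)/def2-SVP in the gas phase that comes to 4.3 kcal/mol. The step has a reaction energy in electronic energy between the separate, relaxed molecules of the two sides at ωB97M-V/def2-TZVP//B3LYP-D3(BJ)/def2-SVP in the gas phase that comes to 5.7 kcal/mol. The blind forecast of -4.0 kcal/mol for the reaction energy in electronic energy between the separate, relaxed molecules of the two sides at ωB97M-V/def2-TZVP//B3LYP-D3(BJ)/def2-SVP in the gas phase came out 9.7 kcal/mol too low.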